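`COC(=O)C[C:9]#[N+:1][S-:2].COC(=O)O[CH:5]=[CH2:4]`

As drawn, the two reactions share one partner, `[CH2:4]=[CH:5]OC(=O)OC`, in which C5 carries the carbonate oxygen and C4 is a methylene end. The other partner is a nitrile sulfide, with C9 triply bonded to N1, a positive formal charge on N1 and a negative one on S2. In `COC(=O)C[C:9]#[N+:1][S-:2]` the group on C9 is (methoxycarbonyl)methyl; in `CCC[C:9]#[N+:1][S-:2]` it is propyl. Nothing else differs between the two pairs of reactants. C9 is itself a reacting atom, one that gains a bond, and the varied group stands directly on it. In each member the atom attached to C9 is a methylene carbon. In the (methoxycarbonyl)methyl member the ester carbon is bonded to that methylene carbon, and in the propyl member a second methylene carbon stands in its place.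

Across the step, C9-C4 forms and S2-C5 forms, C9-N1 drops to a double bond and C4-C5 drops to a single bond. The labelled reaction of the (methoxycarbonyl)methyl member is `COC(=O)C[C:9]#[N+:1][S-:2].COC(=O)O[CH:5]=[CH2:4]>>COC(=O)C[C:9]1=[N:1][S:2][C@@H:5](OC(=O)OC)[CH2:4]1`. The product of each member is drawn with a five-membered ring.

What does the exchange of the group do to the barrier? How far have the forming bonds come at the transition state in each member, and how evenly? Where does each step end?

What follows is electronic energy at ωB97M-V/def2-TZVP on geometries from B3LYP-D3(BJ)/def2-SVP in the gas phase wherever nothing else is named, with each barrier counted from the separated molecules. In the calculation, from the (methoxycarbonyl)methyl member to the propyl member the barrier in electronic energy above the separated molecules at ωB97M-V/def2-TZVP//B3LYP-D3(BJ)/def2-SVP in the gas phase goes up by 2.6 kcal/mol, from 7.2 kcal/mol to 9.8 kcal/mol.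

Now the transition states. By bond order is meant the Wiberg bond order in the IAO basis, at B3LYP-D3(BJ)/def2-SVP. For the position along the path, the transition state is early in both members. The varied group stands on C9. The bond to ask about next is C9-C4, the bond that C9 gains, and then S2-C5. How much of its change in bond order has each of these made in the two members? Set side by side, the two members are about the same in the mean share of their change in bond order that the two forming bonds have made, the share of its change in bond order that C9-C4 has made, the share of its change in bond order that S2-C5 has made and the synchronicity, all at the transition state.

The ends of the two steps are the ring products. For these two rings, the reaction energy in electronic energy between the separate, relaxed molecules of the two sides at ωB97M-V/def2-TZVP//B3LYP-D3(BJ)/def2-SVP in the gas phase for the (methoxycarbonyl)methyl member, -55.9 kcal/mol, is lower than that for the propyl member, -52.7 kcal/mol. A second pair of barriers comes from the geometries' own level, where the barrier in electronic energy above the separated molecules at B3LYP-D3(BJ)/def2-SVP in the gas phase for the propyl member, 4.2 kcal/mol, is higher than that for the (methoxycarbonyl)methyl member, 0.9 kcal/mol.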